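`C[C:9]([CH:8]=[CH2:3])=[CH2:6].CS(=O)(=O)/[CH:1]=[CH:2]/C>>CS(=O)(=O)[C@@H:1]1[CH2:6][C:9](C)=[CH:8][CH2:3][C@H:2]1C`

`F[C:9]([CH:8]=[CH2:3])=[CH2:6].CS(=O)(=O)/[CH:1]=[CH:2]/C>>CS(=O)(=O)[C@H:1]1[CH2:6][C:9](F)=[CH:8][CH2:3][C@@H:2]1C`

Taken from left to right as drawn, the one reaction is a Diels-Alder reaction and so is the other.

The methyl member and the fluoro member differ in one group: the substituent on C9 is methyl in the one and fluoro in the other. The left-hand side of each reaction holds two molecules. One is a chain of four carbons, C3, C8, C9 and C6, with double bonds C3-C8 and C9-C6 at its two ends. The other has a double bond between C1 and C2, with a methylsulfonyl group on C1 and a methyl group on C2. The right-hand side of each reaction holds one molecule, with a ring of six carbons in the sequence C1, C6, C9, C8, C3, C2. Two bonds stand on the right-hand side that the left-hand side does not have: C3-C2 and C6-C1, each a new single bond. C3-C8, C9-C6 and C2-C1 each drop to a single bond, and C8-C9 rises to a double bond. The changed group stands on C9 on each side. C9 is itself an atom whose bonds change, and it is bonded to C6, one end of the new bond C6-C1.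

Both reaction energies are defined alike: the difference between the separate, relaxed molecules of the two sides, with the left-hand side subtracted; lower means more negative or less positive, and a lower member is named only where the two differ by more than 1.0 kcal/mol; the structures of reactants and products were optimised once, at B3LYP-D3(BJ)/def2-SVP, and both levels use them; neither the kind of energy nor the medium changes: each number is an electronic reaction energy in the gas phase.

The reaction energies at B3LYP-D3(BJ)/def2-SVP are -50.1 kcal/mol (the methyl member) and -49.0 kcal/mol (the fluoro member); the two differ by 1.1 kcal/mol, with the methyl member the lower.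

Taken at B3LYP-D3(BJ)/def2-TZVP, the reaction energy is -39.0 kcal/mol in the methyl member's case and -38.1 kcal/mol in the fluoro member's, 0.9 kcal/mol from each other: no lower member is named.

The difference, the fluoro member's reaction energy less the methyl member's, is itself a reaction energy: that of a formal exchange, the fluoro member's reaction run forwards and the methyl member's run backwards.

Putting B3LYP-D3(BJ)/def2-TZVP in place of B3LYP-D3(BJ)/def2-SVP shifts the methyl member's reaction energy by +11.1 kcal/mol and the fluoro member's by +10.9 kcal/mol; that takes the difference from +1.1 kcal/mol to +0.9 kcal/mol: a change of 0.2 kcal/mol.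

From 3,825 reactions of this class 3,580 pairs were formed and counted: a reaction energy shifts by 7.7 kcal/mol in the median, a difference by 0.4 kcal/mol (sizes only); eight in ten differences change by 0.9 kcal/mol at most; for the 2,304 pairs that can be ranked at B3LYP-D3(BJ)/def2-SVP, the ranking at B3LYP-D3(BJ)/def2-TZVP is the same in 2,049, reversed in 27 and too close to call in 228; that count includes this pair.

On a further pair from this class, estimate the difference at B3LYP-D3(BJ)/def2-TZVP by the one at B3LYP-D3(BJ)/def2-SVP; eight times out of ten the two lie within 0.9 kcal/mol; the lower member stays the lower in 2,049 of 2,304 pairs that can be ranked; the 0.4 kcal/mol of a difference compares with 7.7 kcal/mol for a reaction energy on its own: at least double; the accuracy of either level is not what these counts test.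

The rule, applied to this pair, misses by 0.2 kcal/mol, within the 0.9 kcal/mol allowed; and a ranking is possible at B3LYP-D3(BJ)/def2-SVP (the methyl member lower) but not at B3LYP-D3(BJ)/def2-TZVP.

How often such an estimate holds was counted on some computed cases of the class; for further cases it may hold less often.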